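`CC(=O)[C:4]#[N+:6][O-:9].COC[C:1]#[CH:2]`

Five atoms make up the ring in which the bonds change, and at the saddle point they are C4, N6, O9, C2 and C1. Where do those atoms come from? The reaction as drawn is `CC(=O)[C:4]#[N+:6][O-:9].COC[C:1]#[CH:2]>>COC[c:1]1[c:4](C(C)=O)[n:6][o:9][cH:2]1`.

The step drawn here, read from left to right, is a 1,3-dipolar cycloaddition of a nitrile oxide to an alkyne.

Take the left side one molecule at a time. The partner `CC(=O)[C:4]#[N+:6][O-:9]` holds three of the reacting atoms in a row: C4, N6 and O9. You can see that C4 is triple-bonded to N6, that N6 carries a formal positive charge, and that O9 carries a formal negative charge. The other partner, `[CH:2]#[C:1]COC`, brings the remaining two atoms, C1 and C2, joined by a triple bond. You therefore have a row of three atoms and a pair, and the two ends of the row must each find one end of the pair.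

Which end meets which? Read the labels on the right side, in `COC[c:1]1[cH:2][o:9][n:6][c:4]1C(C)=O`. C4 is now bonded to C1, and O9 is now bonded to C2. Those are your two new bonds: C4-C1 forms, and O9-C2 forms. No bond is drawn as breaking.

What becomes of the bonds that were already there? C4-N6 drops from a triple to a double bond in a drawing of the product with its double bonds placed, and C1-C2 drops from a triple to a double bond in that same drawing. N6-O9 is drawn as a single bond on both sides. The formal charges on N6 and O9 are gone from the product.

Now, what does each reacting atom carry? C4 bears an acetyl group, and the carbonyl carbon of that group is bonded directly to C4. N6 and O9 carry no substituent. C1 bears a methoxymethyl group, attached through its methylene carbon, with the ether oxygen next along the chain. C2 is the terminal carbon of the alkyne and bears a hydrogen.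

Follow those groups across to the right side. The acetyl group and the methoxymethyl group stand on neighbouring ring atoms, C4 and C1. N6 sits between C4 and O9, and C2, still with its hydrogen, closes the ring through its bond to O9.

Counted from the complex of the two partners, the energies are electronic, at B3LYP-D3(BJ)/def2-SVP in the gas phase; how far a bond has come is measured by the share made of its change in Wiberg bond order from end to end of the path.

The step has a barrier of 16.3 kcal/mol and a reaction energy of -75.3 kcal/mol.

The saddle point has C4-C1 at 2.21 Å (bond order 0.26) and O9-C2 at 2.38 Å (bond order 0.19).

At the saddle point the two forming bonds have come 19% of their way on the mean; its class, 118 steps computed alike, has a median of 18%, with eight of ten from 16% to 20%: this step lies at the upper edge of that span.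

Cut in two at their median reaction energy, -76.2 kcal/mol, these steps part so: the more downhill half has its saddle points at a median of 17%, the other half at 19%: in this class the bonds have come less far at the saddle points of the more downhill steps; this step is of the less downhill half.

Three classes, computed alike and ordered by their median reaction energies, each with that median and, behind it, the median of how far the bonds have come at its saddle points: this step's class, 118 steps: -76.2 kcal/mol, 18%; a 1,3-dipolar cycloaddition of an azimine to an alkene, 45 steps: -26.9 kcal/mol, 39%; a four-electron ring opening of a 1-azetine, 284 steps: -6.2 kcal/mol, 46%.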